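The bonds to be made and altered lie between the labelled atoms of this reaction: `C[C:4](C)=[C:2]=O.CCC(C)=[C:1]=[O:6]>>CC/C(C)=[C:1]1\[C:4](C)(C)[C:2](=O)[O:6]1`. As drawn, from left to right, this step is a [2+2] cycloaddition of two ketenes to a 4-alkylidene beta-lactone (the diketene type). One molecule, `C[C:4](C)=[C:2]=O`, is dimethylketene: C4 carries two methyl groups and a double bond to C2, and C2 carries a second double bond to an unlabelled oxygen atom. The other molecule, `CCC(C)=[C:1]=[O:6]`, is ethylmethylketene: its central carbon is C1, with a double bond to O6 on one side and a double bond on the other side to an unlabelled carbon that carries one methyl and one ethyl group. Neither central carbon, C2 or C1, bears any substituent beyond these two double bonds. Each ketene has two double bonds meeting at its central carbon, and one of the two takes part in the reaction: the carbon-carbon double bond of dimethylketene and the carbon-oxygen double bond of ethylmethylketene. Two bonds form between the molecules. C4-C1 forms between the methyl-bearing end carbon of dimethylketene and the central carbon of ethylmethylketene. C2-O6 forms between the central carbon of dimethylketene and the oxygen atom of ethylmethylketene. C4-C2 drops to a single bond, and C1-O6 drops to a single bond. The product `CC/C(C)=[C:1]1\[C:4](C)(C)[C:2](=O)[O:6]1` holds a new four-membered ring of C1, C4, C2 and O6, a lactone with O6 as the ring oxygen. C2 now bears the carbonyl oxygen, C4 is a ring carbon with both of its methyl groups, and C1 bears the exocyclic double bond to the carbon with the methyl and ethyl groups. No atom leaves: every atom of both ketenes stands in the product. B3LYP-D3(BJ)/def2-SVP for energies, geometries and harmonic frequencies alike, ideal gases at 298.15 K and 1 atm each; in this class two molecules meet at the saddle point, and barriers count from the separated molecules. From electronic to Gibbs free energy a barrier adds three changes: zero-point energy, thermal enthalpy, and entropy times minus the temperature. 20.9 kcal/mol in electronic energy, 35.0 kcal/mol in free energy: a correction of +14.1 kcal/mol. The entropy term alone comes to +13.7 kcal/mol: at the saddle point two molecules move as one unit, and free motion has turned into vibration. 272 reactions of the class are counted: their median correction is +14.0 kcal/mol, and four of five run from +13.1 kcal/mol to +14.9 kcal/mol; here it lies inside that range. A margin of 0.9 kcal/mol around the electronic barrier plus 14.0 kcal/mol took in at least four in five of these reactions: keep it for a further reaction. This reaction's own sum, 34.9 kcal/mol, misses the computed 35.0 kcal/mol by 0.1 kcal/mol: inside the margin.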